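Here is the reaction: `C/[C:3](C1OCCO1)=[S+:7]\[O-:9].O=C[CH:6]=[CH2:1]>>C[C@@:3]1(C2OCCO2)[S:7][O:9][CH2:1][C@H:6]1C=O`. C3-C6 and O9-C1 have to be made, but what has to be broken, and what is each molecule?

The step drawn here, read from left to right, is a 1,3-dipolar cycloaddition of a sulfine (a thiocarbonyl oxide) to an alkene. This sulfine has two forms, and this step starts from the one with the larger group on carbon across from the oxygen; its barrier and reaction energy count from that form alone.

Take the sulfine. C3 carries a methyl group and a dioxolane ring, joined through the ring carbon that stands between the two ring oxygens, and C3 is double-bonded to S7. S7 bears the formal positive charge, and O9, bonded to S7, bears the formal negative charge. The alkene partner is propenal: C6 carries the formyl group and a hydrogen, and C1 is the methylene end. Two bonds form, C3-C6 and O9-C1. Nothing breaks outright as drawn: C3-S7 drops to a single bond, and C6-C1 drops to a single bond. The product is a neutral five-membered ring running C3, S7, O9, C1, C6. C3 and C6 are stereocentres in the product, each with the configuration drawn. The transition state is exo, with formyl as the reference group, and s-trans.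

One level serves throughout, B3LYP-D3(BJ)/def2-SVP, and the energies are electronic; the zero of every barrier is the separated molecules; the geometries are those optimised in the gas phase, and a solvent model enters by single-point energies on them. In the gas phase this step's barrier is 8.8 kcal/mol; in a conductor-like polarizable continuum model of toluene it is 10.3 kcal/mol, a shift of +1.5 kcal/mol with the change of medium. Looking at all 492 counted steps of this class, the barrier shifts by a median of +1.3 kcal/mol, in eight of ten steps by +0.7 kcal/mol to +1.9 kcal/mol; this step belongs to those counted and lies within that span. As for a further step of this class, add 1.3 kcal/mol to its barrier in the gas phase to estimate the one in the conductor-like model of toluene; that estimate has a margin of 0.6 kcal/mol (so far does the span reach from its median); that margin is on the change of medium alone. Taking this step as the case, 8.8 kcal/mol plus 1.3 kcal/mol is 10.1 kcal/mol; in the conductor-like model of toluene the calculation finds 10.3 kcal/mol, so that 0.2 kcal/mol lies between the two, inside the margin; with nothing added the gap would be 1.5 kcal/mol. A basis as small as def2-SVP describes oxidised sulfur poorly. With the geometries unchanged, a better level, ωB97M-V/def2-TZVP, gives this step a gas-phase barrier of 20.6 kcal/mol.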